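On seeing `C[O:3][C@@H:2](C)[NH:4][OH:6]` beside `C[O:3][NH:4][C@@H:2](C)[OH:6]`, the forecaster thought of two oxygen substituents changing places across a carbon-nitrogen bond that stays intact. Read off the drawn structures, the methoxy oxygen O3 sits on C2 and the hydroxyl oxygen O6 sits on N4 in the reactant, and in the product each oxygen is attached to the other centre. In the labelled reaction `C[O:3][C@@H:2](C)[NH:4][OH:6]>>C[O:3][NH:4][C@@H:2](C)[OH:6]` this means that N4-O3 forms, C2-O6 forms, N4-O6 breaks and C2-O3 breaks. The reacting atoms C2, O3, N4 and O6 make up a ring of four atoms at the transition state.

The forecaster reasoned that such a double migration would have no charge separation to relieve and no conjugated system to stabilise it. It reasoned that each oxygen would have to be partly bonded to both partners in a cramped four-centre arrangement, so the barrier should be very high. The forecaster judged the two methyl groups to be spectators. The forecaster argued that the two sides would differ mainly in which oxygen carries the methyl group, so the driving force should be slight. With that, it expected a transition state placed roughly midway, with forming and breaking bonds of comparable partial lengths. Both forming bonds were expected to be well stretched, and the carbon-oxygen one was expected to be somewhat the longer of the two.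

Geometry comes before energy. In the optimised saddle point, the new bond to nitrogen appears as N4-O3 at 1.94 Å at the transition state. On this distance, the forecast of 1.88 Å for N4-O3 is 0.06 Å shorter than the calculated value and counts as a hit. The new bond to carbon appears as C2-O6 at 1.90 Å. The forecast of 1.95 Å for C2-O6 is 0.05 Å longer than the calculated value and counts as a hit. The two bonds that are given up stand at N4-O6 at 1.91 Å and C2-O3 at 1.91 Å. The saddle point is characterised by a single imaginary frequency of 871i cm-1.

How far has each bond changed at that point? A convention is needed for this: by bond order is meant the Wiberg bond order in the IAO basis, by charge the IAO charge, at B3LYP-D3(BJ)/def2-SVP. For the forming pair, N4-O3 has covered 39% of the way to its product bond order at the transition state, and C2-O6 has covered 37% of the way to its product bond order. For the breaking pair, N4-O6 has covered 57% of the way to its product bond order, and C2-O3 has covered 64% of the way to its product bond order. Over the whole set, on average the four forming and breaking bonds stand at 50% of their change in bond order. The calculation also assigns a synchronicity of 0.85 at the transition state. As to where the saddle point lies between the two ends, the blind forecast that the transition state would be central holds: this is a central transition state.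

The remaining question is the height of the climb. The convention for energies is this: unless something else is named, an energy here is an electronic energy at ωB97M-V/def2-TZVP on geometries from B3LYP-D3(BJ)/def2-SVP in the gas phase, and a barrier is counted from the minimum at the reactant end of the path. Between the two minima the calculation finds a -1.7 kcal/mol reaction energy in electronic energy between the minima at the two ends of the path at ωB97M-V/def2-TZVP//B3LYP-D3(BJ)/def2-SVP in the gas phase. The exchange through the ring of four atoms comes with a barrier of 80.7 kcal/mol in electronic energy above the minimum at the reactant end of the path at ωB97M-V/def2-TZVP//B3LYP-D3(BJ)/def2-SVP in the gas phase. For this quantity, the blind forecast of 52.0 kcal/mol for the barrier in electronic energy above the minimum at the reactant end of the path at ωB97M-V/def2-TZVP//B3LYP-D3(BJ)/def2-SVP in the gas phase lies 28.7 kcal/mol under the calculated value.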